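At the reactant end of the path, before any bond has started to change, all the atoms belong to one bicyclic molecule with an oxygen bridge. The reaction as drawn is `CC(=O)c1ccc([C:5]2=[C:7](C#N)[C@@H:8]3O[C@H:2]2[CH:6]=[CH:4]3)cc1>>CC(=O)c1ccc(-[c:5]2[c:7](C#N)[cH:8]o[cH:2]2)cc1.[CH:4]#[CH:6]`. The step drawn here, read from left to right, is a retro-Diels-Alder loss of an alkyne from a 7-oxanorbornadiene to a furan.

The reactant, `CC(=O)c1ccc([C:5]2=[C:7](C#N)[C@@H:8]3O[C@H:2]2[CH:6]=[CH:4]3)cc1`, has two bridgehead carbons, C2 and C8, each carrying one hydrogen and each bonded to the bridging oxygen. Two two-carbon links join these bridgeheads. One link is the double bond C6-C4: C6 is attached to C2, C4 is attached to C8, and each of the two bears one hydrogen and no other group. The other link is the double bond C7-C5: C5 is attached to C2, and C7 is attached to C8. Counted through the oxygen, the framework contains two five-membered rings, one through C5 and C7, the other through C6 and C4. Counted around the carbons alone, it contains a six-membered ring of C2, C5, C7, C8, C4 and C6.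

The substituents all sit on one link. C5 bears a phenyl ring, and that ring carries an acetyl group para to C5. C7 bears a cyano group. The two bridgeheads therefore have different neighbours: C2 stands next to the aryl-bearing C5, and C8 stands next to the cyano-bearing C7.

Two bonds break in this step, C8-C4 and C2-C6, and no bond forms between atoms that were apart. These two breaks cut C6 and C4 away from the bridgeheads, and the pair leaves as acetylene, `[CH:4]#[CH:6]`. C6-C4 goes from a double bond to the triple bond of that molecule. C2, C5, C7, C8 and the oxygen stay joined as the ring of the furan `CC(=O)c1ccc(-[c:5]2[cH:2]o[cH:8][c:7]2C#N)cc1`. In that ring C8-C7 rises to a double bond, C5-C2 rises to a double bond, and C7-C5 drops to a single bond. The furan keeps the aryl group on C5 and the cyano group on C7, with a hydrogen on each of C2 and C8, the two carbons bonded to oxygen.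

How far have the two breaking bonds come at the saddle point of this step?

How far a bond has come means the share that it has made of its change in Wiberg bond order between the path's two ends; energies are electronic, at B3LYP-D3(BJ)/def2-SVP, in the gas phase, counted from the minimum at the reactant end of the path. 39.9 kcal/mol is the barrier, +15.2 kcal/mol the reaction energy. The saddle point has C8-C4 at 2.14 Å (bond order 0.39) and C2-C6 at 2.18 Å (bond order 0.37). 61%: so far, on the mean, the two breaking bonds have come at the saddle point; over 90 steps of the class, computed alike, the median is 60%, and the middle eight tenths run from 59% to 62%: this step lies at the upper edge of that span, within a point of its end. Of these steps the half with a reaction energy of +11.2 kcal/mol or under has its saddle points at a median of 60%, the other half at 61%: within a point of each other: in this class the two halves do not part; this step is of the more uphill half. Three classes computed alike, in the order of their median reaction energies, each with that median and with the median of how far the bonds have come at its saddle points: 158 steps of the kind a 1,3-dipolar cycloaddition of an azimine to an alkyne: -51.5 kcal/mol, 30%; 53 steps of the kind a [2+2] cycloaddition of a ketene with an alkene to a cyclobutanone: -28.4 kcal/mol, 41%; this step's own class, 90 steps: +11.2 kcal/mol, 60%. Eight of ten or more of the steps of this step's class keep within 2 points of its median; allow for as much on a next step of the class.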